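Trace the path of the reaction `c1ccc([N-:9][N+:6]#[CH:2])cc1.CC(=O)[N:1]=[C:4]=[S:7]>>CC(=O)[n:1]1[cH:2][n:6][n:9](-c2ccccc2)[c:4]1=[S:7]`, and state where its transition state lies and how high its barrier stands.

Two new bonds have to be made, C2-N1 and N9-C4, and the drawing shows no bond that has to be broken outright. N1-C4 is drawn double in the right-hand molecule and drops to a single bond, and C2-N6 drops from a triple to a double bond. The left-hand molecule `c1ccc([N-:9][N+:6]#[CH:2])cc1` is an open chain of three atoms, C2, N6 and N9, with a hydrogen on C2, a phenyl group on N9, a positive formal charge on N6 and a negative formal charge on N9. C2 and N6 are joined by a triple bond as drawn. The right-hand molecule `CC(=O)[N:1]=[C:4]=[S:7]` carries an acetyl group on N1, and C4 stands between N1 and S7, double-bonded to each. C2-N1 forms at the carbon end of the chain and N9-C4 at its nitrogen end. The product `CC(=O)n1cnn(-c2ccccc2)c1=S` carries a five-membered ring, with a phenyl group on one nitrogen, an acetyl group on another and the sulfur attached to a ring carbon. It carries no formal charges.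

As drawn, from left to right, this step is a 1,3-dipolar cycloaddition of a nitrile imine to an isothiocyanate. This way round at the carbon-nitrogen double bond is one of several ways in which these two partners could add: at either double bond of the isothiocyanate group, and either way round at each; calculation alone does not settle which way such partners take in an experiment.

For the numbers that come now, what follows is electronic energy at B3LYP-D3(BJ)/def2-SVP in the gas phase, with each barrier counted from the complex of the two partners, wherever nothing else is named. Charges are IAO charges and bond orders are Wiberg bond orders in the IAO basis.

The distances to watch are those of C2-N1 and N9-C4: once 1% of the stretch of the path in which the bonds change lies behind, the electronic energy at B3LYP-D3(BJ)/def2-SVP in the gas phase has come to 10.3 kcal/mol above the complex of the two partners; C2-N1 measures 2.53 Å (bond order 0.05), N9-C4 measures 2.60 Å (0.07).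

Where does the transition state lie? 28% of the stretch of the path in which the bonds change lies before the transition state. What do C2-N1 and N9-C4 measure there? Once 28% of the stretch of the path in which the bonds change lies behind, the electronic energy at B3LYP-D3(BJ)/def2-SVP in the gas phase has come to 14.7 kcal/mol above the complex of the two partners; C2-N1 measures 2.18 Å (bond order 0.23), N9-C4 measures 2.34 Å (0.21). How far have the two forming bonds come in bond order at that point? At the transition state the two forming bonds stand, on average, at 19% of their change in bond order; under 40% counts as early and over 60% as late, so it is early; the per cent of the stretch measures something else, the place on the way.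

How high is the barrier? The calculation finds a 14.7 kcal/mol barrier at B3LYP-D3(BJ)/def2-SVP in the gas phase, in electronic energy, above the complex of the two partners. Beside it stands a 16.3 kcal/mol barrier at ωB97M-V/def2-TZVP//B3LYP-D3(BJ)/def2-SVP in the gas phase, in electronic energy, above the complex of the two partners.

Along the path the bonds change in one stage. Then the eye returns to C2-N1 and N9-C4: once 75% of the stretch of the path in which the bonds change lies behind, the electronic energy at B3LYP-D3(BJ)/def2-SVP in the gas phase has come to 23.1 kcal/mol below the complex of the two partners; C2-N1 measures 1.53 Å (bond order 0.95), N9-C4 measures 1.87 Å (0.71).

At 75% of that stretch the path is not yet at its end: the energy there lies 42.0 kcal/mol above the minimum at the product end of the path. The step as a whole has a -65.1 kcal/mol reaction energy at B3LYP-D3(BJ)/def2-SVP in the gas phase, in electronic energy, between the minima at the two ends of the path.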